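Look at what sits on the reacting atoms in `CCCC[S:1]C.C1CC1[CH2:9][Br:8]>>CCCC[S@@+:1](C)[CH2:9]C1CC1.[Br-:8]`. S1 carries a butyl group and a methyl group. C9 is a methylene carbon: it bears two hydrogens, Br8 and a cyclopropyl group. The ring of that group has three carbon atoms. As drawn, from left to right, this step is a bimolecular alkylation of a sulfide by an alkyl halide to a sulfonium salt. Which bonds have to change? The S1-C9 bond forms and the C9-Br8 bond breaks. None of the ring bonds stands among them. And the charges? Both molecules on the left are neutral; on the right, S1 bears a positive charge and three carbon groups, and the bromine ends as a negative bromide ion.

What would a forecaster say from these structures alone? The forecaster expected S1 to reach C9 from the side opposite the bromine. It reasoned that the compact ring would stay to one side and leave that approach open. The forecaster thought that a soft and polarizable sulfur should suit carbon well. It expected the cyclopropyl group to ease the barrier slightly by stabilizing positive character at C9. The forecaster judged that a sulfide and a primary bromide should react moderately slowly, and it expected these features to keep the barrier from climbing further. And the energy of the whole step? The forecaster reasoned that neutral molecules going to ions would be strongly uphill with no medium around them. It expected a polar medium to solvate the sulfonium and bromide ions well, and it expected the separated ions to end above the reactants.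

For what follows, the level is ωB97M-V/def2-TZVP//B3LYP-D3(BJ)/ma-def2-SVP (with p functions on hydrogen) in a conductor-like polarizable continuum model of acetonitrile and the energies are given in electronic energy, unless something else is named; a barrier is counted from the separated molecules; the geometries were optimised in that medium too. How high is the barrier, then? The calculation gives a 15.2 kcal/mol barrier in electronic energy above the separated molecules at ωB97M-V/def2-TZVP//B3LYP-D3(BJ)/ma-def2-SVP (with p functions on hydrogen) in a conductor-like polarizable continuum model of acetonitrile. The blind forecast of 22.0 kcal/mol for the barrier in electronic energy above the separated molecules at ωB97M-V/def2-TZVP//B3LYP-D3(BJ)/ma-def2-SVP (with p functions on hydrogen) in a conductor-like polarizable continuum model of acetonitrile was 6.8 kcal/mol too high.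

Now keep the same structures and change only the method: what do you get? On the geometries optimised at B3LYP-D3(BJ)/ma-def2-SVP (with p functions on hydrogen), the saddle point's and those of the minima on both sides, the barrier in electronic energy above the separated molecules in a conductor-like polarizable continuum model of acetonitrile comes to 7.9 kcal/mol at B3LYP-D3(BJ)/ma-def2-SVP (with p functions on hydrogen), 15.3 kcal/mol at M06-2X/def2-TZVP, 12.7 kcal/mol at PBE0-D3(BJ)/def2-TZVP, 15.3 kcal/mol at ωB97X-D/def2-TZVP and 15.2 kcal/mol at ωB97M-V/def2-TZVP.

Next, what does the surrounding continuum do to the barrier? Going from the gas phase to a conductor-like polarizable continuum model of dichloromethane at B3LYP-D3(BJ)/ma-def2-SVP (with p functions on hydrogen), both on the geometries optimised in a conductor-like polarizable continuum model of acetonitrile, in electronic energy, lowers the barrier, counted from the separated molecules, by 9.1 kcal/mol. In the second comparison, going from the gas phase to a conductor-like polarizable continuum model of acetonitrile at B3LYP-D3(BJ)/ma-def2-SVP (with p functions on hydrogen), both on the geometries optimised in a conductor-like polarizable continuum model of acetonitrile, in electronic energy, lowers the barrier, counted from the separated molecules, by 10.3 kcal/mol. In the third, going from the gas phase to a conductor-like polarizable continuum model of water at B3LYP-D3(BJ)/ma-def2-SVP (with p functions on hydrogen), both on the geometries optimised in a conductor-like polarizable continuum model of acetonitrile, in electronic energy, lowers the barrier, counted from the separated molecules, by 10.5 kcal/mol.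

Where does the step lead? Here you have a -11.8 kcal/mol reaction energy in electronic energy between the minima at the two ends of the path at ωB97M-V/def2-TZVP//B3LYP-D3(BJ)/ma-def2-SVP (with p functions on hydrogen) in a conductor-like polarizable continuum model of acetonitrile. You can set beside it a -11.8 kcal/mol reaction energy in electronic energy between the minima at the two ends of the path at B3LYP-D3(BJ)/ma-def2-SVP (with p functions on hydrogen) in a conductor-like polarizable continuum model of acetonitrile. Next comes a -8.6 kcal/mol reaction energy in electronic energy between the separate, relaxed molecules of the two sides at ωB97M-V/def2-TZVP//B3LYP-D3(BJ)/ma-def2-SVP (with p functions on hydrogen) in a conductor-like polarizable continuum model of acetonitrile. On this last quantity, the blind forecast of 4.0 kcal/mol for the reaction energy in electronic energy between the separate, relaxed molecules of the two sides at ωB97M-V/def2-TZVP//B3LYP-D3(BJ)/ma-def2-SVP (with p functions on hydrogen) in a conductor-like polarizable continuum model of acetonitrile was 12.6 kcal/mol too high.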